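`C/[N:3]=[C:6](\C)N[NH:5][C:7]#N`

Let us start with the bonds. N5-C6 forms, N3-C7 forms, N5-C7 breaks. That is the whole ledger of bonds made and lost, and we can read what it means off the drawing of `C/[N:3]=[C:6](\C)N[NH:5][C:7]#N`.

In the reactant the cyano carbon C7 hangs on N5, and N5 is joined through the other nitrogen of the hydrazine unit to C6. C6 carries a methyl group and is drawn with a double bond to N3, which bears its own methyl group. Now we let the cyano group leave N5 and arrive at N3, while N5 turns to C6. C6-N3 drops to a single bond. N5, its neighbouring nitrogen and C6 are then joined all round, so a ring of three atoms closes in `C[N:3]([C:7]#N)[C:6]1(C)N[NH:5]1`, and N3 ends up holding a methyl group, the cyano group and the ring carbon.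

At the saddle point the reacting atoms N3, C6, N5 and C7 form a ring of four atoms. The cyano carbon is handed across that ring from one nitrogen to the other.

The saddle point and the minima on both sides were optimised at B3LYP-D3(BJ)/def2-SVP, and every other level is a single point on those structures. So we have questions for the board. How high is the barrier for this handover? What number does each of the other levels attach to it? And what does the product cost against the reactant?

We write the convention on the board: energies are given in electronic energy at B3LYP-D3(BJ)/def2-SVP in the gas phase, unless something else is named, and a barrier is counted from the minimum at the reactant end of the path.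

For the height of the step, the barrier in electronic energy above the minimum at the reactant end of the path in the gas phase, always with the saddle point and the minima on both sides as optimised at B3LYP-D3(BJ)/def2-SVP, comes to 71.5 kcal/mol at B3LYP-D3(BJ)/def2-SVP, 72.6 kcal/mol at B3LYP/def2-SVP and 69.7 kcal/mol at M06-2X/def2-TZVP.

Next, the two ends of the path. At the geometry's own level we write down an 18.3 kcal/mol reaction energy in electronic energy between the minima at the two ends of the path at B3LYP-D3(BJ)/def2-SVP in the gas phase. The second entry in this column is a 19.3 kcal/mol reaction energy in electronic energy between the minima at the two ends of the path at B3LYP/def2-SVP//B3LYP-D3(BJ)/def2-SVP in the gas phase. The third entry in this column is an 11.8 kcal/mol reaction energy in electronic energy between the minima at the two ends of the path at M06-2X/def2-TZVP//B3LYP-D3(BJ)/def2-SVP in the gas phase.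

Now the shifts in the barrier against the geometry's own level, in the same order of levels. To begin, in electronic energy in the gas phase, the change from B3LYP-D3(BJ)/def2-SVP to B3LYP/def2-SVP//B3LYP-D3(BJ)/def2-SVP raises the barrier, counted from the minimum at the reactant end of the path, by 1.1 kcal/mol. And for the remaining level, in electronic energy in the gas phase, the change from B3LYP-D3(BJ)/def2-SVP to M06-2X/def2-TZVP//B3LYP-D3(BJ)/def2-SVP lowers the barrier, counted from the minimum at the reactant end of the path, by 1.8 kcal/mol.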